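`Cl[C:6]#[N+:8][O-:2].O=C(Oc1ccccc1)[CH:5]=[CH2:4]`

At the reacting atoms the drawn structures carry two substituents of note: a chlorine atom on the nitrile oxide carbon C6 and a phenyl ester group on the alkene carbon C5. The reaction as drawn is `Cl[C:6]#[N+:8][O-:2].O=C(Oc1ccccc1)[CH:5]=[CH2:4]>>O=C(Oc1ccccc1)[C@H:5]1[O:2][N:8]=[C:6](Cl)[CH2:4]1`. As drawn, from left to right, this step is a 1,3-dipolar cycloaddition of a nitrile oxide to an alkene.

The nitrile oxide, `[O-:2][N+:8]#[C:6]Cl`, is an unbranched chain of chlorine, C6, N8 and O2. C6 is triple-bonded to N8 and bears chlorine as its only other substituent, with no hydrogen. N8 carries a formal positive charge and O2 a formal negative charge. The alkene, `[CH2:4]=[CH:5]C(=O)Oc1ccccc1`, has a methylene end at C4, which bears two hydrogens and no other group. Its partner C5 bears one hydrogen and the carbonyl carbon of the ester group, so the carbonyl group stands directly on a reacting atom. The phenyl ring is attached through the single-bonded ester oxygen and is bonded to no reacting atom.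

Two new bonds are needed to reach the product, `O=C(Oc1ccccc1)[C@@H:5]1[CH2:4][C:6](Cl)=[N:8][O:2]1`. C6-C4 forms between the chlorine-bearing carbon and the methylene end, and O2-C5 forms between the terminal oxygen of the nitrile oxide and the ester-bearing carbon. No bond breaks as drawn. C6-N8 drops to a double bond, and C4-C5 drops to a single bond. O2-N8 is drawn as a single bond on both sides, and the formal charges on N8 and O2 are absent from the product.

The ring of the product runs from C5 through O2, N8, C6 and C4 back to C5. In it, C6 keeps its chlorine and stands between N8 and C4, while C4 remains a methylene group, now between C6 and C5. C5 bears hydrogen, the intact ester group, O2 and C4. It is a stereocentre, drawn with one configuration. At the saddle point the reacting atoms form a ring of five atoms, and the ester carbonyl group is s-cis to the reacting C4-C5 double bond.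

Counted from the complex of the two partners, the energies are electronic, at B3LYP-D3(BJ)/def2-SVP in the gas phase; how far a bond has come is measured by the share made of its change in Wiberg bond order from end to end of the path. The step has a barrier of 8.9 kcal/mol and a reaction energy of -41.9 kcal/mol. The saddle point in numbers: C6-C4 2.24 Å (bond order 0.26) and O2-C5 2.49 Å (bond order 0.15). At the saddle point the two forming bonds have come 21% of their way on the mean; its class, 1,461 steps computed alike, has a median of 26%, with eight of ten from 21% to 31%: this step lies at the lower edge of that span, within a point of its end. Cut in two at their median reaction energy, -34.6 kcal/mol, these steps part so: the more downhill half has its saddle points at a median of 24%, the other half at 29%: in this class the bonds have come less far at the saddle points of the more downhill steps; this step is of the more downhill half. The 87 classes computed alike, cut in three by their median reaction energies: in the most downhill third (-107.9 kcal/mol to -31.5 kcal/mol) the classes' saddle points lie at a median of 27%, in the middle third at 39%, in the third at the uphill end (-9.5 kcal/mol to +39.7 kcal/mol) at 51%; this step's class, at -34.6 kcal/mol, is of the first third; for related steps textbooks know this direction, the more downhill the earlier the saddle point, as the Hammond postulate. Within 5 points of the median of this step's class: there lie eight of ten or more of its steps, and so much a next step of the class has to allow for; less far the more downhill that next step is. For steps of this kind the more reliable ωB97M-V/def2-TZVP puts the reaction energy about 10 kcal/mol lower than B3LYP-D3(BJ)/def2-SVP does, which would make it about -52 kcal/mol for this step. At ωB97M-V/def2-TZVP the median reaction energy for this step's class would be about -45 kcal/mol in place of -34.6 kcal/mol.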